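Which bonds have to be made and which broken? In `O=C/[CH:3]=[CH:1]/Cl.FC(F)(F)[C:9](=[O:7])[O:10][OH:5]>>O=C[C@H:3]1[C@H:1](Cl)[O:5]1.FC(F)(F)[C:9]([OH:7])=[O:10]`, C3-O5, C1-O5 and H5-O7 are new on the product side, while O5-H5 and O5-O10 are gone.

As drawn, from left to right, this step is an epoxidation of an alkene by a peracid (the Prilezhaev reaction).

What are the two molecules on the left? The alkene is also an aldehyde: C3 carries the formyl group and one hydrogen, and C1 carries a chlorine atom and one hydrogen. The peracid is trifluoroperacetic acid. Its C9 carries the trifluoromethyl group, the carbonyl oxygen O7 and the peroxide oxygen O10. O5 is the outer oxygen of the peroxide chain, bonded to O10 and to H5.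

What does the alkene become? The organic product is an epoxide bearing a formyl group and a chlorine atom, and its ring has three atoms. Those ring atoms are C3, C1 and O5, and C3-C1 drops to a single bond.

What does the peracid become? O5 leaves O10, and H5 passes from O5 to O7. O10-C9 rises to a double bond and C9-O7 drops to a single bond. The second product is trifluoroacetic acid, with O7 in its hydroxyl group and O10 as its carbonyl oxygen.

The energies are electronic, in the gas phase; a reaction energy is the difference between the separate, relaxed molecules of the two sides; one set of geometries, optimised at B3LYP-D3(BJ)/def2-SVP, serves both levels.

This step's reaction energy reads -47.1 kcal/mol at B3LYP-D3(BJ)/def2-SVP and -49.8 kcal/mol at ωB97M-V/def2-TZVP: the reaction energy shifts by -2.7 kcal/mol.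

In this class, with 503 steps counted, the same change of level shifts the reaction energy by -2.0 kcal/mol in the median, by -2.8 kcal/mol to -1.4 kcal/mol in eight of ten; among those counted, this step lies inside that span.

As to a further step of the class, take 2.0 kcal/mol off the value at B3LYP-D3(BJ)/def2-SVP, and the result estimates its reaction energy at ωB97M-V/def2-TZVP, usually to within 0.8 kcal/mol (how far the span above reaches from its median); it is the shift's spread that the margin measures: how near either level comes to the true value is another matter.

For this step the rule yields -47.1 kcal/mol less 2.0 kcal/mol, that is -49.1 kcal/mol; the calculation at ωB97M-V/def2-TZVP has -49.8 kcal/mol; the difference, 0.7 kcal/mol, is inside the margin.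

How often such an estimate holds was counted on some computed cases of the class; for further cases it may hold less often.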